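`C[C:7]#[C:6]C.FC(F)O[BH:8]OC(F)F`

Two bonds have to be made, C7-B8 and C6-H8, and one has to be broken, B8-H8, in the reaction as drawn: `C[C:7]#[C:6]C.FC(F)O[BH:8]OC(F)F>>C/[C:7](=[CH:6]\C)[B:8](OC(F)F)OC(F)F`. The step drawn here, read from left to right, is a hydroboration of an alkyne by a free monomeric borane, boron and hydrogen adding to one side over four centres. On the left stand two separate molecules. One is the alkyne `C[C:7]#[C:6]C`, a chain of four carbons whose two inner atoms, C6 and C7, share the triple bond; a methyl group sits at each of them. With the same group on both alkyne carbons, the substitution is symmetric, so boron on either carbon gives one and the same constitution. The other molecule is the borane `FC(F)O[BH:8]OC(F)F`, in which B8 carries H8 and two difluoromethoxy groups, each bound to boron through its oxygen atom. On the right stands a single molecule, the alkenyl borane `C/[CH:6]=[C:7](\C)[B:8](OC(F)F)OC(F)F`. In it, the link between C7 and C6, triple in the alkyne, is drawn as a double bond. C7 bears B8 and one methyl group, and C6 bears the former H8 and the other methyl group. The double bond as drawn places the two methyl groups cis to each other, and B8 and H8 cis to each other. The class is one in which two molecules become one; both reaction energies are differences between the separate, relaxed molecules of the two sides, product side less reactant side; the geometries, the harmonic frequencies and the energies all come from one level, B3LYP-D3(BJ)/def2-SVP in the gas phase; free energies are for ideal gases at 298.15 K, each species at 1 atm. The electronic reaction energy of this step, -46.3 kcal/mol, becomes -30.2 kcal/mol in free energy: the correction amounts to +16.1 kcal/mol. +13.2 kcal/mol is the entropy term by itself: two freely moving molecules have become one, which trades translation and rotation for vibration; beside the entropy term stands +2.9 kcal/mol of zero-point energy and thermal enthalpy. Taking every class together, over 22,021 computed steps in which two molecules become one, none larger than 28 non-hydrogen atoms, the correction has a median of +18.1 kcal/mol, and four in five lie between +16.1 kcal/mol and +19.7 kcal/mol; without a class to go by, the estimate is the electronic reaction energy plus 18.1 kcal/mol, give or take 2.0 kcal/mol. That count is mostly of cycloadditions, though, and a whole class of any kind can lie outside its margin, often at about 15 kcal/mol. Narrowed to this class (104 counted steps) the median correction is +15.4 kcal/mol and four in five fall between +13.8 kcal/mol and +16.6 kcal/mol; this step's own correction lies inside that range. With the class known, add 15.4 kcal/mol to a further step's electronic reaction energy to get the one in free energy, with a margin of 1.6 kcal/mol, that range's farthest reach from its median; such a margin covers the correction alone and says nothing of how accurate either reaction energy is. Worked on this step, the rule by the count of molecules gives -28.2 kcal/mol; computed: -30.2 kcal/mol; 2.0 kcal/mol apart, inside the count's margin of 2.0 kcal/mol. By the class's rule the estimate is -46.3 kcal/mol plus 15.4 kcal/mol, or -30.9 kcal/mol: a gap of 0.7 kcal/mol to the computed -30.2 kcal/mol, inside that rule's margin of 1.6 kcal/mol; the nearer estimate is the class's.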